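On seeing `CC(C)(C)C=O` beside `C=C`, the forecaster thought of a double group transfer around a ring of reacting atoms. The drawn structures fix what must change. In the reactant `C[C:1](C)([CH:4]=O)[CH3:8]`, the formyl carbon C4 is bonded to the quaternary carbon C1, and H8 sits on the methyl carbon C8. In the products `C[C:1](C)=[CH2:8]` and `O=[CH:4][CH2:2][CH3:9]`, C4 is bonded to C2 and the former H8 to C9. The bonds C4-C2 and H8-C9 form, and the bonds C1-C4 and C8-H8 break. C1-C8 rises to a double bond, and C2-C9 drops to a single bond. The six atoms C1, C4, C2, C9, H8 and C8 make up the ring of the transition state.

The forecaster reasoned that a double transfer of hydrogen between a simple alkane and an alkene would be costly to begin with. It reasoned that moving a carbon group should cost more than moving hydrogen, because a carbon centre was thought to bridge two positions less easily. The forecaster judged the formyl group a comparatively good migrating group, since its acyl pi system could help to bridge C1 and C2. It also thought that the quaternary carbon should weaken the bond to the formyl carbon. Against this, the forecaster argued that the unactivated alkene would give no help, so that the barrier should be high. For the geometry, the forecaster pictured the formyl carbon sitting between its old and its new partner, and it expected a long forming carbon-carbon distance. The hydrogen transfer was expected to stand near the middle, and the forecaster thought that the hydrogen might be somewhat short of it on the ethylene side. The forecaster assumed a small energy change between the two sides, since one double bond would be exchanged for another. With both transfers expected near the middle, the forecaster concluded that the transition state would be central.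

The RGD1 data set reports no path followed from this saddle point at a DFT level; it assigned the saddle point to this reaction with a trained classifier. The saddle point and the energies are the set's: electronic energies at B3LYP-D3/TZVP in the gas phase, each side as the set optimised it, each molecule on its own. Ours, at B3LYP-D3(BJ)/def2-SVP on the set's geometries, are the bond orders (Wiberg, IAO basis) and the IAO charges.

The geometry of the ring comes before the energies. On the hydrogen side, the optimised saddle point has an H8-C9 distance of 1.34 Å at the transition state. On this distance, the forecast of 1.45 Å for H8-C9 was 0.11 Å too long, which counts as a hit. The bond that gives up the same hydrogen appears with a C8-H8 distance of 1.29 Å. On the carbon side, the formyl carbon is found with a C4-C2 distance of 1.68 Å. The forecast of 2.10 Å for C4-C2 was 0.42 Å too long. Its old bond to the quaternary carbon shows a C1-C4 distance of 1.76 Å.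

The bond orders describe the same picture in another measure. For the two forming bonds, the bond order of H8-C9 at the transition state, 0.44, is smaller than that of C4-C2, 0.74. For the two breaking bonds, the bond order of C8-H8 at the transition state, 0.50, is smaller than that of C1-C4, 0.66. The two bonds that change only their order are C1-C8 with a bond order of 1.18 at the transition state and C2-C9 with a bond order of 1.20. Expressed as shares of each bond's change between reactant and product, C4-C2 has made 74% of its change in bond order, and C1-C4 has made 31% of its change in bond order. For the hydrogen, H8-C9 has made 46% of its change in bond order, and C8-H8 has made 48% of its change in bond order. Over the whole ring, on average the four forming and breaking bonds stand at 50% of their change in bond order. As to where the saddle point stands between the two sides, the blind forecast that the transition state would be central holds: this is a central transition state.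

The energies come next. Between the two sides the calculation gives a -4.2 kcal/mol reaction energy. The back reaction, from isobutene and propanal, meets a 65.5 kcal/mol reverse barrier above the separate products. In the forward direction the saddle point corresponds to a 61.4 kcal/mol barrier above the separate reactants. Set against this value, the blind forecast of 68.0 kcal/mol for the barrier was 6.6 kcal/mol too high.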